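`COc1ccc([C:7]2=[CH:9][S:4][C@@H:3]2C)cc1>>COc1ccc(/[C:7]([CH:9]=[S:4])=[CH:3]\C)cc1`

`COC(OC)[C:7]1=[CH:9][S:4][C@H:3]1C>>COC(OC)/[C:7]([CH:9]=[S:4])=[CH:3]\C`

The two reactions drawn here belong to one class: read from left to right, each is a four-electron ring opening of a 2H-thiete.

The single change in constitution between the two structures is the group on C7: the 4-methoxyphenyl member has a benzene ring there, with a methoxy group opposite the point of attachment, and the dimethoxymethyl member has one carbon bearing a hydrogen and two methoxy groups. Everything else in the two starting materials is drawn alike, except that they have opposite configurations at C3, which does not affect the barriers. Each is a four-membered ring of three carbons and one sulfur, with one double bond. Going round it, C7 is double-bonded to C9, C9 is joined to S4, S4 to C3, and C3 back to C7. C3 carries a methyl group and a hydrogen, and C9 a hydrogen. In both members S4-C3 breaks and the ring opens; no new bond forms between atoms that were apart. S4-C9 rises to a double bond, C7-C3 rises to a double bond, and C9-C7 drops to a single bond. The changed group stands on C7, which is joined directly to C3, one end of the breaking bond; C7 itself keeps its three neighbours. Each product is an open chain: C7 holds its group, a thioaldehyde unit made of C9 and S4, and a double bond to C3, which bears the methyl group.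

The numbers compared are electronic energies at B3LYP-D3(BJ)/def2-SVP; at 1.0 kcal/mol or less a gap counts as too close to call; for either member a barrier is the height above the reactant at its lowest located minimum; the geometries come from the gas phase for both media.

The barriers in the gas phase are 22.3 kcal/mol for the 4-methoxyphenyl member and 20.8 kcal/mol for the dimethoxymethyl member; the dimethoxymethyl member's is the lower by 1.5 kcal/mol.

The 4-methoxyphenyl member comes to a barrier of 21.2 kcal/mol in a conductor-like polarizable continuum model of acetonitrile, the dimethoxymethyl member to one of 20.0 kcal/mol, a gap of 1.2 kcal/mol with the dimethoxymethyl member as the lower.

The barriers move by -1.1 kcal/mol for the 4-methoxyphenyl member and by -0.8 kcal/mol for the dimethoxymethyl member between the gas phase and the conductor-like model of acetonitrile; the gap between the two, counted as the dimethoxymethyl member's barrier less the 4-methoxyphenyl member's, changes from -1.5 kcal/mol to -1.2 kcal/mol, by 0.3 kcal/mol.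

With 114 pairs of 91 reactions of this class counted, a single barrier moves by a median of 1.2 kcal/mol, the gap of a pair by a median of 0.4 kcal/mol, signs left aside; eight of ten gaps stay within 0.9 kcal/mol; where the gap is called in the gas phase, in 72 pairs, the order holds in the conductor-like model of acetonitrile in 67, turns in none and is too close to call in 5; this pair is among those counted.

With a further pair of the class in view, what the gap is in the gas phase serves as the estimate in the conductor-like model of acetonitrile, and eight of ten stay within 0.9 kcal/mol of that; a single barrier is another matter: its median move, 1.2 kcal/mol, is at least twice the gap's, 0.4 kcal/mol; these numbers are on the change of medium alone, not on how true the continuum model is.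

Here the gap moves by 0.3 kcal/mol, which is within the allowance of 0.9 kcal/mol; the order of the two holds, with the dimethoxymethyl member the lower in the gas phase as in the conductor-like model of acetonitrile.

How often such an estimate holds was counted on some computed cases of the class; for further cases it may hold less often.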